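`COC(=O)C[n:8]1[n:2][c:4](C)[o:5][c:3]1=O`

The question is what happens to the barrier for loss of carbon dioxide from this ring when the (methoxycarbonyl)methyl group on N8 is exchanged for a 4-(methoxycarbonyl)phenyl group. In `COC(=O)C[n:8]1[n:2][c:4](C)[o:5][c:3]1=O` and `COC(=O)c1ccc(-[n:8]2[n:2][c:4](C)[o:5][c:3]2=O)cc1` the ring is the same: C4 bears a methyl group, C3 a carbonyl oxygen, O5 links C3 and C4, and N2 links C4 and N8. N8 carries the group that varies, a methylene carbon bearing the ester group in one member and a benzene ring bearing it para to N8 in the other. C4-O5 and N8-C3 break in this step, carbon dioxide leaves with C3 and O5, and N2 stays bonded to C4 and N8. The varied group stands directly on N8, an atom that loses its bond to C3.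

The forecaster reasoned that N8 would collect negative charge as the ring opened. The forecaster argued that a phenyl ring on N8 could take that charge into its pi system, and that a para ester would pull still more of it away from nitrogen. The forecaster thought that the saturated carbon would insulate the ester group in the other member. The forecaster concluded that the 4-(methoxycarbonyl)phenyl member should have the lower barrier by a clear gap.

What follows is electronic energy at ωB97M-V/def2-TZVP on geometries from B3LYP-D3(BJ)/def2-SVP in the gas phase wherever nothing else is named, with each barrier counted from the reactant at its lowest located minimum. On the order of the two members, the blind forecast that the 4-(methoxycarbonyl)phenyl member would have the lower barrier does not hold: the barrier in electronic energy above the reactant at its lowest located minimum at ωB97M-V/def2-TZVP//B3LYP-D3(BJ)/def2-SVP in the gas phase for the (methoxycarbonyl)methyl member, 57.8 kcal/mol, is lower than that for the 4-(methoxycarbonyl)phenyl member, 59.2 kcal/mol. As to the size of the gap, the blind forecast of 5.0 kcal/mol for the gap by which the 4-(methoxycarbonyl)phenyl member would lie below the other, both barriers taken in electronic energy above the reactant at its lowest located minimum at ωB97M-V/def2-TZVP//B3LYP-D3(BJ)/def2-SVP in the gas phase, came out 6.4 kcal/mol too large. With the phenyl ring on N8, the barrier in electronic energy above the reactant at its lowest located minimum at ωB97M-V/def2-TZVP//B3LYP-D3(BJ)/def2-SVP in the gas phase of the 4-(methoxycarbonyl)phenyl member lies 1.4 kcal/mol above that of the (methoxycarbonyl)methyl member.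

The transition states come next. Bond orders are Wiberg bond orders in the IAO basis, at B3LYP-D3(BJ)/def2-SVP. The varied group stands on N8, and the bond to ask about is N8-C3. The share of its change in bond order that N8-C3 has made at the transition state of the 4-(methoxycarbonyl)phenyl member, 55%, is larger than that at the transition state of the (methoxycarbonyl)methyl member, 47%. The other breaking bond is C4-O5. Within each member, C4-O5 is further along than N8-C3 at the transition state of the (methoxycarbonyl)methyl member, and at the transition state of the 4-(methoxycarbonyl)phenyl member, C4-O5 is further along than N8-C3. The two members are about the same in the mean share of their change in bond order that the two breaking bonds have made and the share of its change in bond order that C4-O5 has made, all at the transition state. How evenly the two bonds change is a further question: the synchronicity at the transition state of the (methoxycarbonyl)methyl member, 0.69, is smaller than that at the transition state of the 4-(methoxycarbonyl)phenyl member, 0.78. As for the position on the path, the transition state is late in both members. For the end of the step, the reaction energy in electronic energy between the separate, relaxed molecules of the two sides at ωB97M-V/def2-TZVP//B3LYP-D3(BJ)/def2-SVP in the gas phase for the (methoxycarbonyl)methyl member, 52.2 kcal/mol, is higher than that for the 4-(methoxycarbonyl)phenyl member, 48.0 kcal/mol. Finally, the barrier in electronic energy above the reactant at its lowest located minimum at B3LYP-D3(BJ)/def2-SVP in the gas phase for the (methoxycarbonyl)methyl member, 53.3 kcal/mol, and that for the 4-(methoxycarbonyl)phenyl member, 53.5 kcal/mol, are about the same.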